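`C[C@:5]1([CH:7]=O)[CH:4]=[CH:8][CH:2]=[C:1]1C(=O)C(F)(F)F`

Groups at the reacting atoms, read off the drawing: a methyl group and a formyl group on C5, and a trifluoroacetyl group on its ring neighbour C1, in `C[C@:5]1([CH:7]=O)[CH:4]=[CH:8][CH:2]=[C:1]1C(=O)C(F)(F)F>>C[C:5]1=[CH:4][CH:8]=[CH:2][C@@:1]1(C(=O)C(F)(F)F)[CH:7]=O`. The step drawn here, read from left to right, is a [1,5]-sigmatropic shift of an acyl group around a cyclopentadiene ring. The ring of the reactant has five carbons. C5 is its one saturated member, a stereocentre with four carbon neighbours: the methyl carbon, the formyl carbon C7, and the ring atoms C1 and C4. The two ring double bonds lie between C1 and C2 and between C4 and C8, and the single bond C2-C8 joins them. C1 is an alkene carbon with no hydrogen; its neighbours are C2, C5 and the carbonyl carbon of the trifluoroacetyl group. C2, C4 and C8 each bear one hydrogen, and C7 bears one hydrogen and its oxygen. Reactant and product are isomers. The formyl group changes its ring carbon: C7-C5 breaks and C7-C1 forms, so the formyl group passes from C5 to the neighbouring C1. The formyl carbon keeps its hydrogen and its oxygen. Around the ring, C5-C4 rises to a double bond and C2-C8 rises to a double bond, while C1-C2 drops to a single bond and C8-C4 drops to a single bond. In the product C1 is the saturated ring carbon and the stereocentre, and it bears both the formyl group and the trifluoroacetyl group, while C5 is an alkene carbon bearing the methyl group. Geometries from B3LYP-D3(BJ)/def2-SVP; on them electronic energies in the gas phase, barriers from the reactant at its lowest located minimum. Between B3LYP-D3(BJ)/def2-SVP and B3LYP-D3(BJ)/def2-TZVP this step's barrier moves by +0.2 kcal/mol: from 16.3 kcal/mol to 16.5 kcal/mol. For that change the class's median is +0.3 kcal/mol over 136 steps computed alike; eight of ten lie between -0.4 kcal/mol and +0.8 kcal/mol; this step lies inside that span. A small median move, +0.3 kcal/mol: what counts on a next step of this class computed alike is the allowance, 0.7 kcal/mol around the barrier at B3LYP-D3(BJ)/def2-SVP with the median added: it held in eight of ten or more of these steps. For this step too the sum came within the allowance: 16.6 kcal/mol, 0.1 kcal/mol from its barrier at B3LYP-D3(BJ)/def2-TZVP; taken as it is, the barrier at B3LYP-D3(BJ)/def2-SVP misses that at B3LYP-D3(BJ)/def2-TZVP by 0.2 kcal/mol; this step is one of the 136 steps counted.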